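Reaction as drawn: `COCC[N+:7]([B-:6](F)(F)[CH2:3][CH:4]=[CH2:9])=[CH2:2]>>COCC[N:7]([B:6](F)F)[CH2:2][CH2:9][CH:4]=[CH2:3]`. Groups at the reacting atoms: B6 carries two fluorine atoms and an allyl group, bonded through C3, with C4 as its middle carbon and C9 as its methylene end. N7 carries a methoxyethyl group and a double bond to C2, which is a bare methylene end. The step drawn here, read from left to right, is a transfer of the allyl group from boron to the imine carbon within the adduct of an allylborane with an imine, over a ring of six, giving an aminoborane.

The left-hand side is one molecule with two formal charges, minus on B6 and plus on N7, and these are directly bonded. The right-hand side is also one molecule, uncharged as drawn, with no formal charge on B6 or N7. Its nitrogen bears a butenyl chain that runs from C2 through C9 and C4 to C3.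

One new carbon-carbon bond appears on the product side: C9-C2 forms. One bond is gone: C3-B6 breaks, and B6 is left with three bonds. The allyl group is attached to C2 through C9, the end opposite the one that held boron. C4-C3 rises to a double bond. C9-C4 drops to a single bond. N7-C2 drops to a single bond as well. C3 is now the methylene end of the product's alkene.

Energies, geometries and harmonic frequencies alike come from B3LYP-D3(BJ)/def2-SVP, gas phase; in this class one molecule becomes another; both reaction energies are differences between the reactant and the product, each at its lowest located minimum, product side less reactant side. For this step the calculation gives a reaction energy of -24.8 kcal/mol in electronic energy and of -22.8 kcal/mol with zero-point energy: its correction is +2.0 kcal/mol. Zero-point energy is what vibrations hold even at absolute zero; the number of molecules stays the same, so no free motion is traded for vibration: the correction comes from vibrations that have grown stiffer or softer. Whatever the class, over 14,077 computed steps in which one molecule becomes another, the largest with 26 non-hydrogen atoms, the middle one of the corrections is 0.0 kcal/mol; four in five stay between -0.9 kcal/mol and +1.8 kcal/mol; where no class is known, nothing is added to the electronic reaction energy; keep a margin of 1.8 kcal/mol. Among 42 counted steps of this class the median correction is +1.8 kcal/mol; +1.4 kcal/mol to +2.2 kcal/mol holds four in five; this step's own correction lies inside that range. The finer rule puts the reaction energy with zero-point energy of a further step of the class at its electronic reaction energy plus 1.8 kcal/mol, margin 0.4 kcal/mol, that range's farthest reach from its median; it is the correction's spread that the margin measures: how accurate the reaction energy is at this level is another matter. Here the rule by the count of molecules leaves -24.8 kcal/mol as it stands, and the calculation gives -22.8 kcal/mol: a gap of 2.0 kcal/mol, outside that rule's margin of 1.8 kcal/mol. By the class's median, -24.8 kcal/mol plus 1.8 kcal/mol, the estimate for this step is -23.0 kcal/mol: a gap of 0.2 kcal/mol to the computed -22.8 kcal/mol, inside the class's margin of 0.4 kcal/mol; of the two the class's rule lands nearer.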